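Student: What goes on in this step, `c1(cccc(c1)/C=C/C(c1ccc([c:1]c1OC[CH:5]=[CH2:9])C(=O)O)=O)OCc1ccc2c(n1)cccc2>>OC(c1ccc(c2OC[CH:5][CH2:9][c:1]12)C(=O)/C=C/c1cc(ccc1)OCc1nc2c(cccc2)cc1)=O`?

Tutor: Begin with the bonds. C9-C1 has to form, between the terminal carbon of the allyl group and the ring carbon C1. C9-C5, double in the reactant, becomes a single bond in the product. Nothing drawn breaks outright. The step is a closure of a six-membered ring by an aryl radical onto an allyl group.

Now look at what sits around those atoms. C1 carries no hydrogen, and its ring neighbours are the carbon bearing the carboxylic acid group and the carbon bearing the ether oxygen. That oxygen is joined to a methylene group, which is joined to C5, and C9 is the terminal methylene of the double bond. Both ends of the new bond lie in one molecule. The ketone and its long side chain, on the other neighbour of the ether carbon, show no drawn change.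

What length does the double bond have to begin with? The computation finds C9-C5 at 1.32 Å at the path's start. How far apart are C9 and C1 at the saddle point, and what has become of C9-C5? The optimised structure shows a C9-C1 length of 2.33 Å at the saddle point and a C9-C5 distance of 1.35 Å at the transition state. And once the ring is closed? The computed geometry has C9-C1 of length 1.51 Å at the path's product end and a C9-C5 distance of 1.48 Å at the path's product end.

That leaves the energy: how large is the barrier, and where does the step finish? For the energies, values are gas-phase electronic energy, measured from the starting minimum. The energies and geometries were produced by OrbMol v2, a neural network potential. The calculation shows a barrier of 3.9 kcal/mol. For the step as a whole there is a reaction energy of -38.8 kcal/mol from one end of the path to the other. One initial conformer lies behind the barrier. The potential was fitted to ωB97M-V in def2-TZVPD.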